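Look first at what sits on the reacting atoms in `CC[CH:7]=[N+:1]=[N-:4].c1ccc([C:5]#[CH:3])nc1>>CC[C@H:7]1[N:1]=[N:4][C:5](c2ccccn2)=[CH:3]1`. C7, the carbon end of the diazo unit, carries an ethyl group and one hydrogen. N1 stands next to it in the chain, and the terminal nitrogen N4 closes the unit at the far end. On the alkyne, C3 carries only hydrogen, while C5 carries the pyridine ring, attached through the ring carbon next to the ring nitrogen.

As drawn, from left to right, this step is a 1,3-dipolar cycloaddition of a diazo compound to an alkyne.

C7-C3 and N4-C5 form, C7-N1 drops to a single bond, and C3-C5 drops from a triple to a double bond. The new ring holds C7, N1, N4, C5 and C3.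

From these structures the forecaster reasoned that the ethyl group should make C7 a good nucleophile. It thought the pyridine ring should activate the alkyne. The forecaster expected the in-plane pi bond of the alkyne to distort and the diazo unit to bend at a cost to the barrier. For the whole step, the forecaster reasoned that two pi bonds would give way to two new single bonds as the ring closes. It expected the step to run downhill.

For the numbers, the setting, unless another is named: electronic energy, ωB97M-V/def2-TZVP//B3LYP-D3(BJ)/def2-SVP, the gas phase, with a barrier measured from the separated molecules. The calculation finds a barrier of 11.9 kcal/mol in electronic energy above the separated molecules at ωB97M-V/def2-TZVP//B3LYP-D3(BJ)/def2-SVP in the gas phase. The blind forecast of 15.0 kcal/mol for the barrier in electronic energy above the separated molecules at ωB97M-V/def2-TZVP//B3LYP-D3(BJ)/def2-SVP in the gas phase was 3.1 kcal/mol too high.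

That figure is only the bare electronic energy of the saddle point. Zero-point energy is the vibrational energy that a molecule keeps even at absolute zero. With that term included, the calculation has a barrier of 12.8 kcal/mol in electronic energy with zero-point energy above the separated molecules at ωB97M-V/def2-TZVP//B3LYP-D3(BJ)/def2-SVP in the gas phase. Enthalpy comes next, with a barrier of 12.4 kcal/mol in enthalpy above the separated molecules at ωB97M-V/def2-TZVP//B3LYP-D3(BJ)/def2-SVP in the gas phase. Free energy then brings a barrier of 25.2 kcal/mol in free energy (harmonic, 1 atm) above the separated molecules at ωB97M-V/def2-TZVP//B3LYP-D3(BJ)/def2-SVP in the gas phase. Changing how the low modes are treated gives a barrier of 26.0 kcal/mol in free energy (low modes after Grimme, 1 atm) above the separated molecules at ωB97M-V/def2-TZVP//B3LYP-D3(BJ)/def2-SVP in the gas phase. The change of standard state brings a barrier of 23.3 kcal/mol in free energy (harmonic, 1 M) above the separated molecules at ωB97M-V/def2-TZVP//B3LYP-D3(BJ)/def2-SVP in the gas phase, and for the low-mode treatment a barrier of 24.1 kcal/mol in free energy (low modes after Grimme, 1 M) above the separated molecules at ωB97M-V/def2-TZVP//B3LYP-D3(BJ)/def2-SVP in the gas phase.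

The same structures can also be rescored with other methods: on the geometries optimised at B3LYP-D3(BJ)/def2-SVP, the saddle point's and those of the minima on both sides, the barrier in electronic energy above the separated molecules in the gas phase comes to 7.7 kcal/mol at B3LYP-D3(BJ)/def2-SVP, 10.0 kcal/mol at M06-2X/6-31G(d), 12.8 kcal/mol at M06-2X/def2-TZVP and 11.9 kcal/mol at ωB97M-V/def2-TZVP. With B3LYP-D3(BJ)/def2-SVP as the reference, M06-2X/6-31G(d)//B3LYP-D3(BJ)/def2-SVP gives a barrier, counted from the separated molecules, that is 2.3 kcal/mol higher, in electronic energy in the gas phase. With B3LYP-D3(BJ)/def2-SVP as the reference, M06-2X/def2-TZVP//B3LYP-D3(BJ)/def2-SVP gives a barrier, counted from the separated molecules, that is 5.1 kcal/mol higher, in electronic energy in the gas phase.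

The step leads to the ring `CC[C@@H]1C=C(c2ccccn2)N=N1`. The step has a -55.1 kcal/mol reaction energy in electronic energy between the minima at the two ends of the path at B3LYP-D3(BJ)/def2-SVP in the gas phase. It also shows a -59.3 kcal/mol reaction energy in electronic energy between the minima at the two ends of the path at ωB97M-V/def2-TZVP//B3LYP-D3(BJ)/def2-SVP in the gas phase. The calculation adds a -63.5 kcal/mol reaction energy in electronic energy between the separate, relaxed molecules of the two sides at ωB97M-V/def2-TZVP//B3LYP-D3(BJ)/def2-SVP in the gas phase. The blind forecast of -48.0 kcal/mol for the reaction energy in electronic energy between the separate, relaxed molecules of the two sides at ωB97M-V/def2-TZVP//B3LYP-D3(BJ)/def2-SVP in the gas phase was 15.5 kcal/mol too high.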